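Groups first, straight off the drawing: `N#C[C:8]1=[C:1](C#N)[C@:3]2(c3cccc(Cl)c3)[CH:10]=[CH:9][C@H:6]1[CH2:5][CH2:7]2>>N#C[c:8]1[c:1](C#N)[c:3](-c2cccc(Cl)c2)[cH:10][cH:9][cH:6]1.[CH2:5]=[CH2:7]`. C8 and C1, the two ends of one ring double bond, each carry a cyano group; C3, next to C1, carries a meta-chlorophenyl group; C6, next to C8, carries a hydrogen. The step drawn here, read from left to right, is a retro-Diels-Alder loss of an alkene from a bicyclooctadiene to an arene.

Layout of the reactant, for my own later use. C3 and C6 are the bridgeheads, and three two-carbon bridges run between them: C1 and C8, with the cyano groups; C10 and C9, an alkene bridge with a hydrogen on each carbon; C7 and C5, the saturated bridge of two methylene groups, with C7 on C3 and C5 on C6. C3 is quaternary, bonded to C1, C10, C7 and the aryl ring. C6 is bonded to C8, C9, C5 and its hydrogen. Both bridgeheads are drawn as stereocentres. Walking around C3, C1, C8, C6, C9 and C10 gives a six-membered ring, and the saturated bridge spans it from C3 across to C6.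

Now the changes. Two bonds break, C3-C7 and C6-C5: these are the two ties of the saturated bridge to the bridgeheads. C5-C7 rises to a double bond. C3-C1, C3-C10, C8-C6 and C6-C9, all drawn single in the reactant, gain double-bond character. C1-C8 and C9-C10, the two drawn double bonds, go down in bond order. The cyano groups and the chlorophenyl ring stay as drawn.

New in the products: the six-membered ring is an arene, with its stereocentres gone and a flat-drawn hydrogen on each of C6, C9 and C10, and the two methylene ends C5 and C7 make up a separate ethene.

Both barriers count from the reactant at its lowest located minimum, at B3LYP-D3(BJ)/def2-SVP, with geometries and harmonic frequencies of that level, as an ideal gas at 298.15 K and 1 atm; in this class one molecule passes through the saddle point. From electronic to Gibbs free energy a barrier adds three changes: zero-point energy, thermal enthalpy, and entropy times minus the temperature. The barrier goes from 28.4 kcal/mol in electronic energy to 25.4 kcal/mol in free energy: by -3.0 kcal/mol. By itself the entropy term is -0.7 kcal/mol: on one molecule's way to the saddle point, translation and nearly all rotation stay as they were. 113 reactions of the class are counted: their median correction is -3.0 kcal/mol, and four of five run from -3.4 kcal/mol to -2.7 kcal/mol; here it lies inside that range. A margin of 0.4 kcal/mol around the electronic barrier less 3.0 kcal/mol took in at least four in five of these reactions: keep it for a further reaction. 28.4 kcal/mol less 3.0 kcal/mol leaves 25.4 kcal/mol; computed: 25.4 kcal/mol; the gap, 0.0 kcal/mol, lies inside the margin.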